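`C[c:2]1[n:8][n:7][cH:4][n:6][n:5]1.[CH:3]#[CH:9]>>C[C@@:2]12[N:8]=[N:7][C@@H:4]([N:6]=[N:5]1)[CH:9]=[CH:3]2`

`C[c:2]1[n:8][n:7][cH:4][n:6][n:5]1.COC[C:9]#[CH:3]>>COC[C:9]1=[CH:3][C@:2]2(C)[N:8]=[N:7][C@H:4]1[N:6]=[N:5]2`

The two reactions shown share their class: either one, taken from left to right as drawn, is a Diels-Alder reaction of an azine with an alkyne.

One change separates the two structures: the hydrogen on C9 of the hydrogen member's alkyne is a methoxymethyl group in the methoxymethyl member. The left-hand side of each member has two molecules: the same six-membered ring of C2, N8, N7, C4, N6 and N5, carrying a methyl group on C2 and a hydrogen on C4, and an alkyne with its triple bond C3-C9. In the hydrogen member that alkyne has a hydrogen on each end; in the methoxymethyl member C3 has a hydrogen and C9 has the group. The right-hand side of each member is one molecule, a bridged bicycle with C2 and C4 as bridgeheads, linked by three two-atom bridges: N5-N6, N8-N7 and C3-C9. Two bonds are new in both members: C2-C3 and C4-C9. No bond is gone from the drawing altogether. C3-C9 is a double bond on the right-hand side. C2-N5, N6-C4, C2-N8 and N7-C4 drop to single bonds, and N5-N6 and N8-N7 rise to double bonds. The methoxymethyl group stands on C9 on both sides, directly on an atom whose bonds change. On the right-hand side, C9 with this group on it is bonded to C4 and C3.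

Which member has the lower, that is the more negative, reaction energy is said only for differences above 1.0 kcal/mol; the structures of reactants and products were optimised once, at B3LYP-D3(BJ)/def2-SVP, and their harmonic frequencies come from that level too; for both members the reaction energy is taken between the separate, relaxed molecules of the two sides, right-hand side less left-hand side; the reaction energies compared come from the single level B3LYP-D3(BJ)/def2-SVP, for the gas phase; free energy is meant at 298.15 K, with each molecule as an ideal gas at 1 atm; where two molecules become one, the free motion of two is traded for vibration in one, and the entropy so lost puts the reaction energy in free energy above the electronic one.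

The hydrogen member has a reaction energy of -41.8 kcal/mol in electronic energy, the methoxymethyl member one of -41.6 kcal/mol: too close to call, the difference being 0.2 kcal/mol.

In free energy the reaction energy of the hydrogen member is -24.9 kcal/mol and that of the methoxymethyl member -23.5 kcal/mol; the two differ by 1.4 kcal/mol, with the hydrogen member the lower.

On paper, the methoxymethyl member's reaction forwards and the hydrogen member's backwards add up to an exchange, whose energy is the methoxymethyl member's reaction energy less the hydrogen member's.

On going from electronic energy to free energy the reaction energy of the hydrogen member shifts by +16.9 kcal/mol, the one of the methoxymethyl member by +18.1 kcal/mol; the difference between the two changes by 1.2 kcal/mol, from +0.2 kcal/mol to +1.4 kcal/mol.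

Within the class (100 counted pairs from 84 reactions), a reaction energy shifts by 16.9 kcal/mol in the median, a difference by 1.0 kcal/mol (sizes only); eight in ten differences change by 1.6 kcal/mol at most; a lower member is named in electronic energy in 82 pairs; in free energy that member stays lower in 77, gives way in none, and the call is too close in 5; this pair was itself counted for the class.

If a pair is a new one of this class, no correction is applied: the difference in electronic energy is taken over in free energy, and eight times out of ten that misses by 1.6 kcal/mol or less; the ranking is kept in 77 of 82 ranked pairs; for a single reaction energy the median shift is 16.9 kcal/mol: at least twice a difference's 1.0 kcal/mol; whether the harmonic treatment is right in itself, these counts do not say.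

Carried over unchanged, this pair's difference would be off by 1.2 kcal/mol, within the 1.6 kcal/mol allowed; in electronic energy no lower member can be named, while in free energy the hydrogen member lies lower.

How often such an estimate holds was counted on some computed cases of the class; for further cases it may hold less often.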